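The bonds to make and break stand in the labels of `[BH3-:7][NH3+:3].C/[CH:5]=[N:4]/c1ccc(F)cc1>>[BH2:7][NH2:3].C[CH2:5][NH:4]c1ccc(F)cc1`: H3-N4 and H7-C5 form, H3-N3 and B7-H7 break. The step drawn here, read from left to right, is a transfer of two hydrogens from an amine borane to an imine. On the left, B7 and N3 are joined by a single bond, each carries three hydrogens, and the drawing puts a formal minus charge on B7 and a formal plus charge on N3. H7 is one of the three on B7 and passes to the carbon end of the imine; H3 is one of the three on N3 and passes to the nitrogen end. In the imine, C5 carries a methyl group and one hydrogen, and N4 carries a phenyl ring with fluorine on the ring carbon opposite the one bonded to N4. C5-N4 drops to a single bond. In the amine that results, C5 holds the methyl group and two hydrogens, the former H7 among them, and N4 holds the former H3 and the ring. On the boron side, B7 and N3 each end with two hydrogens and no formal charge. A barrier is counted from the separated molecules; barriers are told in electronic energy, at B3LYP-D3(BJ)/def2-SVP; the geometries are those optimised in the gas phase, and a solvent model enters by single-point energies on them. For this step a barrier of 2.9 kcal/mol in the gas phase stands beside one of 8.4 kcal/mol in a conductor-like polarizable continuum model of toluene, a shift of +5.5 kcal/mol with the change of medium. In the class as counted, 117 steps, the same change of medium shifts the barrier by +5.2 kcal/mol in the median, and by +3.7 kcal/mol to +6.1 kcal/mol in eight of ten; this step belongs to those counted and lies within that span. When a further step of the class is taken up, add 5.2 kcal/mol to its barrier in the gas phase to estimate the one in the conductor-like model of toluene, plus or minus 1.5 kcal/mol (so far does the span reach from its median); no error of a continuum model is in that margin, only the spread of the shift. With this step's own numbers the rule reads 2.9 kcal/mol plus 5.2 kcal/mol, or 8.1 kcal/mol, and the calculation in the conductor-like model of toluene has 8.4 kcal/mol; the two lie 0.3 kcal/mol apart, inside the margin; without the 5.2 kcal/mol of the rule the gap is 5.5 kcal/mol. On the same geometries the more reliable ωB97M-V/def2-TZVP gives this step a gas-phase barrier of 10.2 kcal/mol.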